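What could the forecaster see, and what was hidden from it? It saw the drawn reactant `C[C@H]1N[C@H]1[C@H:6]1C[NH:1]1` and the drawn product `C[C@H]1N[C@H]1[C-:6]1C[NH2+:1]1`, the two bonds that change, and the method and medium. It saw no number. The drawing shows two three-membered rings, each holding one nitrogen, joined by a carbon-carbon bond, with a methyl group on the ring that takes no part. In the reacting ring C6 carries H6 and is bonded directly to N1. C6-H6 breaks and N1-H6 forms, which leaves a formal negative charge on C6 and a formal positive charge on N1. The hydrogen crosses between bonded neighbours, so the reacting atoms make a ring of three.

What did the forecaster make of that? The forecaster reasoned that a hydrogen moving across one bond would pass through a very acute arrangement with poor overlap. It thought that the charge-separated product would have nothing outside itself to steady it, and that the neighbouring ring would help only weakly. The forecaster concluded that the step should cost much energy, so the barrier was expected to stand above that of ordinary proton transfers. The forecaster inferred that the transition state should look like the product. It expected the bond from carbon to hydrogen to be stretched a good way, and it expected the bond from nitrogen to hydrogen to be close to its final length yet still elongated.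

What has to be known to test this? The geometry of the saddle point is one thing to ask for. The calculation places N1-H6 at 1.19 Å and C6-H6 at 1.39 Å at the transition state. For scale, it gives a C6-H6 distance of 1.10 Å at the reactant end of the path and an N1-H6 distance of 1.02 Å at the product end of the path. Is this really a saddle point of hydrogen motion? The calculation finds a single imaginary frequency of 1277i cm-1, and the path runs in one stage.

How far have the bonds changed there? A convention is needed for that: the bond orders are of Wiberg's kind, in the IAO basis and the charges are IAO charges. The calculation then gives an N1-H6 bond order of 0.51 at the transition state and a C6-H6 bond order of 0.38. Read as progress, on average the two forming and breaking bonds stand at 58% of their change in bond order. Where does the charge stand? On the carbon the calculation gives a charge of -0.04 e on C6 at the reactant end of the path and then a charge of -0.22 e on C6 at the transition state.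

How high is the climb? The convention comes before the figure: barriers are counted from the minimum at the reactant end of the path; unless something else is named they are given in electronic energy, in the gas phase, at B3LYP-D3(BJ)/def2-SVP. The calculation gives a barrier of 68.2 kcal/mol in electronic energy above the minimum at the reactant end of the path at B3LYP-D3(BJ)/def2-SVP in the gas phase. Across the whole step it gives a reaction energy of 52.9 kcal/mol in electronic energy between the minima at the two ends of the path at B3LYP-D3(BJ)/def2-SVP in the gas phase.

Now the guesses, item by item. On the height, the blind forecast of 65.0 kcal/mol for the barrier in electronic energy above the minimum at the reactant end of the path at B3LYP-D3(BJ)/def2-SVP in the gas phase came out 3.2 kcal/mol too low. On the forming bond, the blind forecast of 1.33 Å for N1-H6 at the transition state came out 0.14 Å too long, which counts as a hit. On the breaking bond, the forecast of 1.48 Å for C6-H6 came out 0.09 Å too long, which counts as a hit. On the place of the saddle point along the path, the blind forecast that the transition state would be late does not hold: the saddle point is central.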